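`[CH:9]#[N+:6][O-:5].CC/[CH:8]=[CH:3]/[N+](=O)[O-]>>CC[C@H:8]1[CH:9]=[N:6][O:5][C@@H:3]1[N+](=O)[O-]`

`[CH:9]#[N+:6][O-:5].O=[N+]([O-])/[CH:3]=[CH:8]/C1CC1>>O=[N+]([O-])[C@H:3]1[O:5][N:6]=[CH:9][C@@H:8]1C1CC1`

One class holds both reactions shown: taken from left to right as drawn, either one is a 1,3-dipolar cycloaddition of a nitrile oxide to an alkene.

Both the ethyl member and the cyclopropyl member start from the same nitrile oxide, the chain C9, N6, O5 with one hydrogen on C9, and from an alkene in which C8 is doubly bonded to C3 and C3 carries a nitro group. These two molecules make up the left-hand side of each reaction. The right-hand side of each is a single molecule built on a five-membered ring of C3, O5, N6, C9 and C8. Two new bonds stand in that ring in both members: C9-C8 and O5-C3. The C8-C3 double bond drops to a single bond. C9-N6 is a triple bond on the left-hand side and a double bond on the right-hand side, and the formal charges on N6 and O5 are gone. No pair of atoms bonded on the left-hand side is left unbonded on the right-hand side. The one changed group is the substituent on C8: an ethyl group in the ethyl member, a cyclopropyl group in the cyclopropyl member. On the left-hand side it sits directly on C8, an atom of the double bond. On the right-hand side it sits on that same atom, now a ring carbon joined to C9 and C3.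

For both members the reaction energy is taken between the separate, relaxed molecules of the two sides, right-hand side less left-hand side; which member has the lower, that is the more negative, reaction energy is said only for differences above 1.0 kcal/mol; the four reaction energies are computed at B3LYP-D3(BJ)/def2-SVP for the gas phase; the structures of reactants and products were optimised once, at B3LYP-D3(BJ)/def2-SVP, and their harmonic frequencies come from that level too; the zero-point-corrected energy of a molecule is its electronic energy together with what its harmonic vibrations hold at absolute zero.

In electronic energy the ethyl member shows a reaction energy of -41.3 kcal/mol, the cyclopropyl member one of -39.5 kcal/mol; the ethyl member's reaction energy is the lower of the two, by 1.8 kcal/mol.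

The ethyl member's reaction energy in the zero-point-corrected energy amounts to -36.3 kcal/mol, the cyclopropyl member's to -34.7 kcal/mol; the difference comes to 1.6 kcal/mol, and the lower value belongs to the ethyl member.

On paper, the cyclopropyl member's reaction forwards and the ethyl member's backwards add up to an exchange, whose energy is the cyclopropyl member's reaction energy less the ethyl member's.

The ethyl member's reaction energy shifts by +5.0 kcal/mol between electronic energy and the zero-point-corrected energy; the cyclopropyl member's shifts by +4.8 kcal/mol; with its sign, the difference is +1.8 kcal/mol before and +1.6 kcal/mol after the change, 0.2 kcal/mol apart.

In this class, where 865 pairs of 961 reactions are counted, a pair's difference changes by a median of 0.3 kcal/mol, against 3.8 kcal/mol for a reaction energy alone, both as sizes; in eight pairs out of ten the change is 0.6 kcal/mol or less; a lower member can be named in electronic energy in 624 pairs: in the zero-point-corrected energy the same member is lower in 595, the other in none, and the call is too close in 29; that count includes this pair.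

If a further pair from the class is to be judged, take the difference as it stands in electronic energy and use that value in the zero-point-corrected energy: eight pairs out of ten stay within 0.6 kcal/mol; the ranking is kept in 595 of 624 ranked pairs; the 0.3 kcal/mol of a difference compares with 3.8 kcal/mol for a reaction energy on its own: at least double; what is measured is the change of the kind of energy, not the error of the harmonic treatment.

Carried over unchanged, this pair's difference would be off by 0.2 kcal/mol, within the 0.6 kcal/mol allowed; the ranking is the same both times: the ethyl member lies lower in electronic energy and in the zero-point-corrected energy.

How often such an estimate holds was counted on some computed cases of the class; for further cases it may hold less often.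

With the geometries unchanged, a better level, ωB97M-V/def2-TZVP, gives electronic reaction energies of -48.5 kcal/mol for the ethyl member and -47.1 kcal/mol for the cyclopropyl member.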